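How high is the barrier of this step? The reaction as drawn: `C(N1CCN(C(=O)C(CC(c2c(Cl)cccc2)=O)=O)CC1)(=O)C(/[CH:6]=[C:4](/c1c(Cl)cccc1)[O:2][CH2:3][CH:1]=[CH2:8])=O>>C(=O)(N1CCN(C(=O)C([C@@H:6]([C:4](c2ccccc2Cl)=[O:2])[CH2:8][CH:1]=[CH2:3])=O)CC1)C(CC(c1ccccc1Cl)=O)=O`. The change drawn is a Claisen shift of an allyl enol ether.

Reading the drawing, atom by atom. In the reactant, O2 joins C4 to C3, and C3, C1 and C8 make up the allyl group, with C8 as its terminal methylene carbon. C4 and C6 are the two carbons of the enol double bond. C4 carries a chlorophenyl ring. C6 carries one hydrogen and a carbonyl group, and the next carbonyl along is an amide on the piperazine ring. The other nitrogen of that ring carries a second acyl chain ending in a chlorophenyl ketone, and that chain is drawn the same on both sides.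

One bond forms, C8-C6, and one breaks, C3-O2. C4-C6 falls to a single bond, O2-C4 rises to a double bond, C1-C3 turns into a double bond, and C8-C1 falls to a single bond. So in the product C4 is a ketone carbon, and C6 bears the allyl group through C8.

What do the two drawn changes look like in the computed structures? The two sides of the drawing carry a C3-O2 distance of 1.44 Å at the path's start and a C8-C6 distance of 1.54 Å in the path's last minimum. How long are these bonds at the saddle point? The optimised structure there has 2.28 Å for C8-C6 and 1.96 Å for C3-O2 at the saddle.

A note for later: the Wiberg bond orders come from GFN2-xTB. What bond orders go with those two distances? The saddle point carries a bond order of 0.30 for C8-C6 at the transition state and a bond order of 0.38 for C3-O2. And the four bonds that only change order? Around C4 the structure has a bond order of 1.33 for C4-C6 and a bond order of 1.46 for O2-C4. Around C1 it has a bond order of 1.41 for C1-C3 and a bond order of 1.53 for C8-C1.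

That leaves the question at the top. For the energies, values are gas-phase electronic energy, counted from the minimum on the reactant side, save where noted. A neural network potential named OrbMol v2 gave both geometries and energies. The step has a barrier that comes to 30.7 kcal/mol. And where does it finish? The computation shows a -18.2 kcal/mol reaction energy between the minima at either end. The path was traced from a single starting conformer. The potential mimics ωB97M-V in def2-TZVPD. One shift fitted to DFT on related steps lowered the energy of the saddle point by three tenths of a kcal/mol.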